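`C[C:4](C)=[CH2:6].N#Cc1cccc([C:5](=[O:8])[O:10][OH:9])c1>>C[C:4]1(C)[CH2:6][O:9]1.N#Cc1cccc([C:5]([OH:8])=[O:10])c1`

`C[C:4](C(F)(F)F)=[CH2:6].N#Cc1cccc([C:5](=[O:8])[O:10][OH:9])c1>>C[C@:4]1(C(F)(F)F)[CH2:6][O:9]1.N#Cc1cccc([C:5]([OH:8])=[O:10])c1`

One class holds both reactions shown: taken from left to right as drawn, either one is an epoxidation of an alkene by a peracid (the Prilezhaev reaction).

The methyl member and the trifluoromethyl member start from the same peracid: an aromatic ring with a cyano group and, meta to it, the carbon C5, which carries a doubly bonded O8 and a singly bonded O10, with O9 on O10 and H9 on O9. The second molecule on the left-hand side of each reaction is an alkene whose methylene carbon C6 is doubly bonded to C4, and C4 bears one methyl group in both members. The right-hand side of each reaction holds an epoxide and a carboxylic acid. The epoxide is a three-membered ring of two carbons and one oxygen. In both reactions C6-O9 and C4-O9 are new bonds that close this ring, and H9-O8 is a new bond in the acid. O9-H9 breaks and O9-O10 breaks. C6-C4 drops to a single bond, C5-O8 drops to a single bond, and O10-C5 rises to a double bond.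

The one group that is changed is the second substituent on C4: a methyl group in the methyl member, a trifluoromethyl group in the trifluoromethyl member. On the left-hand side it sits on an alkene carbon, directly on an atom whose bonds change. On the right-hand side it sits on that same atom, now a ring carbon, with C4 between it and both C6 and O9. The atoms C5, O8, O10 and H9 belong to the other molecule.

Lower means further towards the negative; at 1.0 kcal/mol or less apart, two reaction energies are too close to call; right-hand side less left-hand side, taken between the separate, relaxed molecules of the two sides: that is either member's reaction energy; what is compared throughout is the electronic reaction energy in the gas phase; the structures of reactants and products were optimised once, at B3LYP-D3(BJ)/def2-SVP, and both levels use them.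

At M06-2X/def2-TZVP the methyl member shows a reaction energy of -55.8 kcal/mol, the trifluoromethyl member one of -54.5 kcal/mol: the methyl member is lower in reaction energy by 1.3 kcal/mol.

The methyl member's reaction energy at ωB97M-V/def2-TZVP amounts to -52.6 kcal/mol, the trifluoromethyl member's to -51.2 kcal/mol: the methyl member is lower in reaction energy by 1.4 kcal/mol.

On paper, the trifluoromethyl member's reaction forwards and the methyl member's backwards add up to an exchange, whose energy is the trifluoromethyl member's reaction energy less the methyl member's.

The shifts from M06-2X/def2-TZVP to ωB97M-V/def2-TZVP are +3.2 kcal/mol (the methyl member) and +3.3 kcal/mol (the trifluoromethyl member): the difference goes from +1.3 kcal/mol to +1.4 kcal/mol, a change of 0.1 kcal/mol.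

In this class, where 756 pairs of 492 reactions are counted, the median shift of a reaction energy is 3.1 kcal/mol in size, the median change of a difference 0.2 kcal/mol; eight in ten differences change by 0.4 kcal/mol or less; 420 pairs can be ranked at M06-2X/def2-TZVP, and at ωB97M-V/def2-TZVP the ranking is unchanged in 391, reversed in none and lost, as too close, in 29; this pair is one of the pairs counted for the class.

Looking ahead to the next pair of this class, the difference at M06-2X/def2-TZVP is kept as the estimate at ωB97M-V/def2-TZVP, with 0.4 kcal/mol either way covering eight cases out of ten; the lower member stays the lower in 391 of 420 pairs that can be ranked; a difference changes by 0.2 kcal/mol in the median, a reaction energy on its own shifts by 3.1 kcal/mol: at least twice as much; the 0.4 kcal/mol reflects how the differences scatter, not how accurate either level is.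

Carried over unchanged, this pair's difference would be off by 0.1 kcal/mol, within the 0.4 kcal/mol allowed; the ranking is the same both times: the methyl member lies lower at M06-2X/def2-TZVP and at ωB97M-V/def2-TZVP.

How often such an estimate holds was counted on some computed cases of the class; for further cases it may hold less often.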